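In `C[c:2]1[n:7][n:6](-c2cccc(OC(F)(F)F)c2)[c:8](=O)[o:5]1` the five-membered ring carries a methyl group on C2, an aryl ring on N6 and an exocyclic oxygen on C8. The aryl ring bears a trifluoromethoxy group in the meta position. O5 lies between C2 and C8, and N7 lies between C2 and N6. The step as drawn is `C[c:2]1[n:7][n:6](-c2cccc(OC(F)(F)F)c2)[c:8](=O)[o:5]1>>C[C:2]#[N+:7][N-:6]c1cccc(OC(F)(F)F)c1.O=[C:8]=[O:5]`. The step drawn here, read from left to right, is a loss of carbon dioxide from a 1,3,4-oxadiazol-2(3H)-one to a nitrile imine.

Which bonds go, and what is left? C2-O5 and N6-C8 break, two bonds in all, and none forms. In `C[C:2]#[N+:7][N-:6]c1cccc(OC(F)(F)F)c1` C2 and N7 are drawn with a triple bond, N7 has a positive formal charge, and N6 has a negative one and keeps the aryl ring. C8 leaves with O5 and the exocyclic oxygen as `O=C=O`.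

What would the structures lead one to anticipate? The forecaster reasoned that two strong single bonds would have to break in one transition state, and that the barrier should be high. The forecaster judged that the ring would be a stable unit, and that the dipole would be a high-energy species. The step should then be uphill in electronic energy, and the forecaster assumed that carbon dioxide and the new triple bond would offset part of the cost.

How high is the climb? Energies are given in electronic energy at ωB97M-V/def2-TZVP//B3LYP-D3(BJ)/def2-SVP in the gas phase, unless something else is named, and a barrier is counted from the reactant at its lowest located minimum. For this saddle point the calculation finds a barrier in electronic energy above the reactant at its lowest located minimum at ωB97M-V/def2-TZVP//B3LYP-D3(BJ)/def2-SVP in the gas phase that comes to 59.4 kcal/mol. On the height of the climb, the blind forecast of 40.0 kcal/mol for the barrier in electronic energy above the reactant at its lowest located minimum at ωB97M-V/def2-TZVP//B3LYP-D3(BJ)/def2-SVP in the gas phase lies 19.4 kcal/mol under the calculated value.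

What do other levels make of the same structures? Keeping the structures of the saddle point and of the minima on both sides as B3LYP-D3(BJ)/def2-SVP gave them, the barrier in electronic energy above the reactant at its lowest located minimum in the gas phase is 53.8 kcal/mol at B3LYP-D3(BJ)/def2-SVP, 58.9 kcal/mol at M06-2X/def2-TZVP, 57.1 kcal/mol at ωB97X-D/6-311+G(d,p), 60.6 kcal/mol at ωB97X-D/def2-SVP and 59.4 kcal/mol at ωB97M-V/def2-TZVP. Each shift can also be counted from the level of the geometries. Going from B3LYP-D3(BJ)/def2-SVP to M06-2X/def2-TZVP//B3LYP-D3(BJ)/def2-SVP, in electronic energy in the gas phase, raises the barrier, counted from the reactant at its lowest located minimum, by 5.1 kcal/mol. Likewise, going from B3LYP-D3(BJ)/def2-SVP to ωB97X-D/6-311+G(d,p)//B3LYP-D3(BJ)/def2-SVP, in electronic energy in the gas phase, raises the barrier, counted from the reactant at its lowest located minimum, by 3.3 kcal/mol. The third comparison stays with the small basis set: going from B3LYP-D3(BJ)/def2-SVP to ωB97X-D/def2-SVP//B3LYP-D3(BJ)/def2-SVP, in electronic energy in the gas phase, raises the barrier, counted from the reactant at its lowest located minimum, by 6.8 kcal/mol.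

What does a surrounding continuum do? Two solvents are on hand, each in two models. Going from the gas phase to a conductor-like polarizable continuum model of acetonitrile at B3LYP-D3(BJ)/def2-SVP, in electronic energy, lowers the barrier, counted from the reactant at its lowest located minimum, by 4.0 kcal/mol. In the second model of that solvent, going from the gas phase to the SMD (solvation model based on density) continuum model of acetonitrile at B3LYP-D3(BJ)/def2-SVP, in electronic energy, lowers the barrier, counted from the reactant at its lowest located minimum, by 3.8 kcal/mol. The other solvent comes next. Going from the gas phase to a conductor-like polarizable continuum model of toluene at B3LYP-D3(BJ)/def2-SVP, in electronic energy, lowers the barrier, counted from the reactant at its lowest located minimum, by 2.1 kcal/mol. Its second model completes the set: going from the gas phase to the SMD (solvation model based on density) continuum model of toluene at B3LYP-D3(BJ)/def2-SVP, in electronic energy, lowers the barrier, counted from the reactant at its lowest located minimum, by 1.9 kcal/mol.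

Where does the step lead? The step carries a reaction energy in electronic energy between the minima at the two ends of the path at B3LYP-D3(BJ)/def2-SVP in the gas phase that comes to 37.3 kcal/mol. It also carries a reaction energy in electronic energy between the minima at the two ends of the path at ωB97M-V/def2-TZVP//B3LYP-D3(BJ)/def2-SVP in the gas phase that comes to 43.1 kcal/mol. The two sides show a reaction energy in electronic energy between the separate, relaxed molecules of the two sides at ωB97M-V/def2-TZVP//B3LYP-D3(BJ)/def2-SVP in the gas phase that comes to 48.0 kcal/mol. The blind forecast of 19.0 kcal/mol for the reaction energy in electronic energy between the separate, relaxed molecules of the two sides at ωB97M-V/def2-TZVP//B3LYP-D3(BJ)/def2-SVP in the gas phase lies 29.0 kcal/mol under the calculated value.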